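How do I read this step from its structures, and what becomes of its barrier? Start with the drawing: `Clc1ccc(/[C:1]([CH3:9])=[CH:7]/[CH:6]=[O:8])cc1>>Clc1ccc([C:1](=[CH2:9])/[CH:7]=[CH:6]\[OH:8])cc1`. In the reactant, C1 carries a para-chlorophenyl ring and the methyl carbon C9, and a double bond joins C1 to C7. C7 bears one hydrogen and links to C6, the aldehyde carbon, which bears one hydrogen of its own and a double bond to O8. The reacting hydrogen is H9, one of the three on C9. The step drawn here, read from left to right, is a [1,5] sigmatropic shift of hydrogen from a methyl group, cis to the carbonyl group, to the oxygen of an enone or enal, giving a dienol. The H9-C9 bond breaks and the H9-O8 bond forms. Along the chain between these two ends, C9-C1 rises to a double bond, C1-C7 drops to a single bond, C7-C6 rises to a double bond, and C6-O8 drops to a single bond. The product is new at both ends of that chain: C9 is now a methylene end bearing two hydrogens, O8 is a hydroxyl oxygen bearing the former H9, and C6 is an enol carbon. Harmonic frequencies, geometries and energies all come from B3LYP-D3(BJ)/def2-SVP; an ideal gas, 1 atm, 298.15 K; both barriers are heights above the reactant at its lowest located minimum; throughout this class one molecule passes through the saddle point. The Gibbs free energy of activation is the electronic barrier plus the changes in zero-point energy and thermal enthalpy, plus the entropy term, which is minus the temperature times the change in entropy. The correction of -1.6 kcal/mol carries this step's electronic barrier, 26.2 kcal/mol, to the barrier in free energy, 24.6 kcal/mol. In the 225 steps counted for this class the median correction is -1.6 kcal/mol, four in five from -2.0 kcal/mol to -1.2 kcal/mol; this step's correction lies inside that range. With 1.6 kcal/mol taken off, the electronic barrier met the barrier in free energy within 0.4 kcal/mol in at least four of five counted steps; the same serves for a further step of the class. For this step the median correction gives 24.6 kcal/mol, the computed barrier 24.6 kcal/mol: a gap of 0.0 kcal/mol, inside the margin.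

How often such an estimate holds was counted on some computed cases of the class; for further cases it may hold less often.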